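`CC(C)(c1ccccc1F)[C:8]#[CH:2].C[B:9](Cl)[Cl:1]`

Here are the bonds to make and break: C2-B9 forms, C8-Cl1 forms and B9-Cl1 breaks, in `CC(C)(c1ccccc1F)[C:8]#[CH:2].C[B:9](Cl)[Cl:1]>>CC(C)(c1ccccc1F)/[C:8](=[CH:2]/[B:9](C)Cl)[Cl:1]`.

As drawn, from left to right, this step is a haloboration of an alkyne, boron and the halogen adding to one side over four centres.

I read the partners off the drawing. C2 is the terminal alkyne carbon, and it keeps its hydrogen. C8 is the inner alkyne carbon. It is bonded to a quaternary carbon that carries two methyl groups and a benzene ring with fluorine beside the point of attachment. B9 holds a methyl group and two chlorines, and Cl1 is one of those chlorines. In the product, B9 stands on C2 with its methyl group and the remaining chlorine. Cl1 stands on C8. C2-C8 is drawn triple on the left and double on the right.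

Now the path. I take the saddle point and the minima on both sides as optimised at B3LYP-D3(BJ)/def2-SVP in gas phase. That level is the geometry's own. The other levels are single points on those structures. So I have three open questions. What does each other level do to the barrier? How high is the barrier at each level? What reaction energy does each level give?

Before any number, I fix the convention: unless the sentence names something else, read every energy as electronic energy at B3LYP-D3(BJ)/def2-SVP in the gas phase and every barrier as measured from the separated molecules.

I take the shifts one at a time. I begin with B3LYP/def2-SVP, which shares its basis set with the geometry's level. Set against B3LYP-D3(BJ)/def2-SVP, B3LYP/def2-SVP//B3LYP-D3(BJ)/def2-SVP raises the barrier, counted from the separated molecules, by 9.3 kcal/mol; both barriers are in electronic energy in the gas phase. Next comes M06-2X/def2-TZVP, with another functional and another basis set. Set against B3LYP-D3(BJ)/def2-SVP, M06-2X/def2-TZVP//B3LYP-D3(BJ)/def2-SVP raises the barrier, counted from the separated molecules, by 7.0 kcal/mol; both barriers are in electronic energy in the gas phase.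

Now the barriers themselves, in that order, with the geometry's own level at the head. With the saddle point and the minima on both sides kept as optimised at B3LYP-D3(BJ)/def2-SVP, the barrier in electronic energy above the separated molecules in the gas phase comes to 8.8 kcal/mol at B3LYP-D3(BJ)/def2-SVP, 18.1 kcal/mol at B3LYP/def2-SVP and 15.8 kcal/mol at M06-2X/def2-TZVP.

That leaves the two ends of the step, and I keep the same order of levels. The calculation assigns the step a -21.0 kcal/mol reaction energy between the separate, relaxed molecules of the two sides, in electronic energy at B3LYP-D3(BJ)/def2-SVP in the gas phase. The next level assigns it a -12.5 kcal/mol reaction energy between the separate, relaxed molecules of the two sides, in electronic energy at B3LYP/def2-SVP//B3LYP-D3(BJ)/def2-SVP in the gas phase. The remaining level assigns it a -15.6 kcal/mol reaction energy between the separate, relaxed molecules of the two sides, in electronic energy at M06-2X/def2-TZVP//B3LYP-D3(BJ)/def2-SVP in the gas phase.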